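`COC(=O)[C:7]#[N+:8][S-:1].COC(=O)[C:4](C1CC1)=[O:5]`

An ester group sits on C7, and on C4 a second ester group stands beside a cyclopropyl ring, as the two sides of the step show: `COC(=O)[C:7]#[N+:8][S-:1].COC(=O)[C:4](C1CC1)=[O:5]>>COC(=O)[C:7]1=[N:8][S:1][O:5][C@@:4]1(C(=O)OC)C1CC1`.

As drawn, from left to right, this step is a 1,3-dipolar cycloaddition of a nitrile sulfide to a carbonyl group.

This way round is one of two ways in which these two partners could add; calculation alone does not settle which way such partners take in an experiment.

What is the molecule on the left? In `COC(=O)[C:7]#[N+:8][S-:1]`, a chain of three atoms runs from C7 through N8 to S1. C7 and N8 share a triple bond, N8 bears the positive formal charge, and S1 bears the negative one. S1 is a terminal atom with N8 as its one neighbour. The methyl ester on C7 is the only substituent of the chain.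

What is its partner? In `COC(=O)[C:4](C1CC1)=[O:5]`, C4 and O5 make up a ketone carbonyl group. C4 has two carbon neighbours, the carbonyl carbon of a methyl ester and one carbon of the cyclopropyl ring.

What stands on the product side? The molecule `COC(=O)[C:7]1=[N:8][S:1][O:5][C@@:4]1(C(=O)OC)C1CC1` holds a five-membered ring and carries no formal charges.

Its ring runs from C7 to N8, on to S1 and O5, and back to C4.

Which bonds are new? C7-C4 forms and joins the two carbons, and S1-O5 forms and joins the sulfur to the former carbonyl oxygen.

Which bonds are gone? Neither partner loses a whole connection, and each gives up one bond between two atoms that stay linked. C7-N8 drops to a double bond, and C4-O5 drops to a single bond.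

What sits at the reacting atoms now? C4 carries the ester group, the cyclopropyl ring, O5 and C7, and the drawing gives it a defined configuration.

The geometries come from B3LYP-D3(BJ)/def2-SVP and stay the same at both levels; a reaction energy is the difference between the separate, relaxed molecules of the two sides; the energies are electronic, in the gas phase.

This step's reaction energy is -18.0 kcal/mol at B3LYP-D3(BJ)/def2-SVP and -17.5 kcal/mol at B3LYP-D3(BJ)/def2-TZVP: a shift of +0.5 kcal/mol.

Over 67 counted steps of this class, the median shift is +3.0 kcal/mol and eight of ten fall between +2.2 kcal/mol and +3.8 kcal/mol; this step, not one of those counted, lies under that span.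

As to a further step of the class, the estimate of the reaction energy at B3LYP-D3(BJ)/def2-TZVP is the value at B3LYP-D3(BJ)/def2-SVP plus 3.0 kcal/mol, usually to within 0.8 kcal/mol, as far as that span reaches from the median; the margin is on the shift between the two levels alone, not on how accurate either level is.

For this step the rule yields -18.0 kcal/mol plus 3.0 kcal/mol, that is -15.0 kcal/mol; the calculation at B3LYP-D3(BJ)/def2-TZVP has -17.5 kcal/mol, 2.5 kcal/mol away, outside the margin; if the 3.0 kcal/mol is left out, the gap comes to 0.5 kcal/mol, which is less: this step fares better without the rule.

How often such an estimate holds was counted on some computed cases of the class; for further cases it may hold less often.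

For steps of this kind the more reliable ωB97M-V/def2-TZVP puts the reaction energy about 11 kcal/mol lower than B3LYP-D3(BJ)/def2-TZVP does, which would make it about -28 kcal/mol for this step.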